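The bonds first, and here is the step: `[Rh+2:3]<-1<-2<-3<-4(<-[n:6]5c(cccc5N5CCNC(=O)[NH:5]5)-c5[cH:4]cccn5)(<-[c-]5([c]4([c]1([c]2(C)[c]35C)C)C)C)[O:7]C(=[O:1])C>>[Rh+2:3]<-1<-2<-3<-45(<-[c]6(C)[c]4(C)[c]3([c]2([c-]61C)C)C)(<-[n:6]1c(-c2[c:4]5cccn2)cccc1N1CCNC([NH:5]1)=O)<-[O:7]=C([OH:1])C`

As drawn, Rh3-C4 and H4-O1 form, and C4-H4 breaks. Both energies and geometries come from OrbMol v2 (a neural network potential). An arrow in the drawing shows a ligand atom that lends electrons to the metal, and arrows from neighbouring carbons stand together for one side-on hold. At the start Rh3 bears pentamethylcyclopentadienyl and acetate. The whole is a cation with one charge, treated without a counterion.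

Look at what else sits on the metal. Rh3 also holds N6, the nitrogen of a pyridine ring. That ring carries two neighbours: a second pyridine ring, whose carbon C4 bears H4 beside the link, and a six-membered ring with a urea stretch, whose nitrogen next to the carbonyl holds H5. The acetate reaches Rh3 through O7, and O1 is the carbonyl oxygen on its arm. Once C4 lands on Rh3, a five-membered ring forms through N6, and the acetate ends as acetic acid, held through O7.

What happens here is a carbon-hydrogen cleavage at rhodium in which a bound carboxylate takes the hydrogen.

The drawing leaves a few things open. How far along is the carbon at the saddle? How far has H4 travelled, and does it move in a straight line from C4 to O1? Does the metal let go of O7 or N6 on the way? What angles does the metal hold? Does H5 stay in touch with O7?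

Start with the carbon. At the top of the barrier Rh3-C4 reads 2.21 Å; it is 3.09 Å in the starting form and 2.02 Å in the final form.

Now the travelling hydrogen. In the starting form C4-H4 is 1.09 Å, at the top of the barrier 1.33 Å. At the top of the barrier H4-O1 is 1.31 Å, in the final form 0.99 Å. At the top of the barrier the angle C4-H4-O1 comes to 168°.

Then the metal and its neighbours. At the top of the barrier Rh3-O7 reads 2.12 Å; it is 2.04 Å in the starting form and 2.19 Å in the final form. At the top of the barrier Rh3-N6 is 2.19 Å; it is 2.18 Å in the starting form and 2.20 Å in the final form. At the top of the barrier the angle O7-Rh3-C4 comes to 99°. The angle N6-Rh3-C4 passes from 76° at the top of the barrier to 78° in the final form. The contact H5···O7 is 2.0 Å at the top of the barrier, against 2.0 Å in the starting form and 2.1 Å in the final form.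

On to the energies. OrbMol v2 was fitted to ωB97M-V/def2-TZVPD; a small network taught at this level on like steps corrected its electronic energies. Zero-point energy is missing from the electronic energies, while a hydrogen moves in this step. Values are gas-phase electronic energy, measured from the first minimum. The step takes a climb of 7.8 kcal/mol to the saddle point. One initial conformer lies behind the barrier. The barrier is counted from the form with a free carboxylate arm, not from the chelate. The end lies 5.2 kcal/mol below the start, and that leaves a barrier that comes to 13.0 kcal/mol for the way back.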